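A chlorine atom, an oxazole ring and a carbonyl oxygen are the groups on the four-membered carbocycle of the reactant, each on a reacting atom or next to one: `O=[C:6]1[CH:4]=[C:7](c2ncco2)[C@@H:5]1Cl>>O=[C:6]=[CH:4]/[C:7](c1ncco1)=[CH:5]/Cl`. As drawn, from left to right, this step is an electrocyclic ring opening of a cyclobutenone to a vinylketene. In the reactant, C6 is the carbonyl carbon and is bonded within the ring to C4 and C5. C4 bears one hydrogen and is joined to C7 by the double bond of the ring. C7 bears the oxazole ring, attached through the oxazole carbon that lies between the ring nitrogen and the ring oxygen, and it is also singly bonded to C5. C5 is the saturated ring carbon: it bears the chlorine atom and one hydrogen, and it is a stereocentre as drawn. One bond breaks: C6-C5, the ring bond between the carbonyl carbon and the chlorine-bearing carbon. C6-C4 rises to a double bond. C7-C5 rises to a double bond. C4-C7 drops to a single bond. The oxazole ring and the carbon-chlorine bond are drawn unchanged on both sides. The product is an open chain with a new ketene unit, in which C6 bears the oxygen and is doubly bonded to C4, and a new alkene between C7 and C5. C5 is now an alkene carbon bearing chlorine and hydrogen, and as drawn the chlorine stands trans to C4 across C7-C5. Geometries from B3LYP-D3(BJ)/def2-SVP; on them electronic energies in the gas phase, barriers from the reactant at its lowest located minimum. This step's barrier reads 25.2 kcal/mol at M06-2X/def2-TZVP and 26.0 kcal/mol at ωB97M-V/def2-TZVP, a move by +0.8 kcal/mol. Among the 578 steps of its class computed alike the median move is +0.8 kcal/mol; between +0.4 kcal/mol and +1.2 kcal/mol lie eight of ten: this step lies inside that span. For a next step of this class computed alike: add the class's median to the barrier at M06-2X/def2-TZVP and allow for 0.4 kcal/mol: so near the sum came to the barrier at ωB97M-V/def2-TZVP in eight of ten or more of these steps. For this step too the sum came within the allowance: 26.0 kcal/mol, 0.0 kcal/mol from its barrier at ωB97M-V/def2-TZVP.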